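`N[C:1]1=[CH:8][CH:2]2[N:6](O)[N:5]12`

One bond has to break here, C2-N5, and no new bond has to be made. The starting material `N[C:1]1=[CH:8][CH:2]2[N:6](O)[N:5]12` is a bicycle. C2, N5 and N6 make up a three-membered ring, and C1, C8, C2 and N5 make up a four-membered ring. The two rings share the C2-N5 edge. N6 carries a hydroxyl group and C1 carries an amino group. Once the shared edge is gone, the remaining atoms C1, C8, C2, N6 and N5 are left as one five-membered ring, and the product is drawn as `N[c:1]1[cH:8][cH:2][n:6](O)[n:5]1`, with the amino group still on C1 and the hydroxyl group still on N6. At the saddle point the reacting atoms C2 and N5 form a ring of three atoms with the bridging nitrogen.

All structures along this path, the saddle point and the minima on both sides of it, were optimised at B3LYP-D3(BJ)/def2-SVP in the gas phase. The other two levels are single points on those same structures.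

For someone who wants to quote a barrier for this ring opening, the practical questions are plain. How high is the climb to the saddle point? How many kilocalories does the figure move when the level is changed while the structures stay as they are? Which way does it move?

A word on conventions comes before any energy: what follows is electronic energy at B3LYP-D3(BJ)/def2-SVP in the gas phase wherever nothing else is named, with each barrier counted from the minimum at the reactant end of the path.

The shifts come next, one level at a time. According to the calculation, going from B3LYP-D3(BJ)/def2-SVP to M06-2X/def2-TZVP//B3LYP-D3(BJ)/def2-SVP, in electronic energy in the gas phase, raises the barrier, counted from the minimum at the reactant end of the path, by 3.1 kcal/mol. For the other single-point level, going from B3LYP-D3(BJ)/def2-SVP to ωB97M-V/def2-TZVP//B3LYP-D3(BJ)/def2-SVP, in electronic energy in the gas phase, raises the barrier, counted from the minimum at the reactant end of the path, by 1.5 kcal/mol.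

Now the barriers themselves, in the same order of levels: on the geometries optimised at B3LYP-D3(BJ)/def2-SVP, the saddle point's and those of the minima on both sides, the barrier in electronic energy above the minimum at the reactant end of the path in the gas phase comes to 22.2 kcal/mol at B3LYP-D3(BJ)/def2-SVP, 25.3 kcal/mol at M06-2X/def2-TZVP and 23.6 kcal/mol at ωB97M-V/def2-TZVP.

What remains is the energy between the two ends of the path. How does the bicycle compare with the five-membered ring at each level? At the geometry's own level the computed result is a reaction energy in electronic energy between the minima at the two ends of the path at B3LYP-D3(BJ)/def2-SVP in the gas phase that comes to -71.8 kcal/mol. The next level returns a reaction energy in electronic energy between the minima at the two ends of the path at M06-2X/def2-TZVP//B3LYP-D3(BJ)/def2-SVP in the gas phase that comes to -66.2 kcal/mol. The third level yields a reaction energy in electronic energy between the minima at the two ends of the path at ωB97M-V/def2-TZVP//B3LYP-D3(BJ)/def2-SVP in the gas phase that comes to -65.3 kcal/mol.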